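Let us begin with what is on the board. Here is the diene, `C1CC1[C:4]([CH:8]=[CH2:9])=[CH2:1]`, and here is the aldehyde, `CC(=O)OC[CH:5]=[O:3]`. On the diene, C4 carries the cyclopropyl ring. C1 and C9 are the two methylene ends, and they carry hydrogens alone. C4, with its ring, is bonded directly to C1, while C8 lies between C4 and C9. On the aldehyde, C5 carries a hydrogen and the acetoxymethyl group, and O3 is the carbonyl oxygen bonded to C5.

Now we join the two ends of the diene to the two atoms of the carbonyl, and there are two ways to pair them. The meta pairing is drawn as `C1CC1[C:4]([CH:8]=[CH2:9])=[CH2:1].CC(=O)OC[CH:5]=[O:3]>>CC(=O)OC[C@@H:5]1[CH2:1][C:4](C2CC2)=[CH:8][CH2:9][O:3]1`: C1-C5 forms and C9-O3 forms. The para pairing is drawn as `C1CC1[C:4]([CH:8]=[CH2:9])=[CH2:1].CC(=O)OC[CH:5]=[O:3]>>CC(=O)OC[C@H:5]1[CH2:9][CH:8]=[C:4](C2CC2)[CH2:1][O:3]1`: C9-C5 forms and C1-O3 forms. Look at what this does to C1 in the drawn products. It stays next to C4 in both, but it ends up bonded to C5 in the meta product and to O3 in the para product. Either pairing closes a six-membered ring containing O3. In both, C1-C4 and C8-C9 drop to single bonds, C4-C8 rises to a double bond, and C5-O3 drops to a single bond.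

Each pairing also goes by two names, endo and exo, with the acetoxymethyl group as the reference group. That gives us four paths: exo meta, endo para, exo para and endo meta. The two paths of one pairing make the same bonds, and on all four the reacting atoms form a ring of six atoms at the transition state. Two questions go on the board. Which of the four has the lowest barrier? And how does the gap between the pairings compare with the gap between endo and exo?

We need the transition states in hand, and a convention for reading them. Charges are IAO charges and bond orders are Wiberg bond orders in the IAO basis, at B3LYP-D3(BJ)/def2-SVP. How far have the new bonds come on each path? Start with the exo meta path, with C1 meeting C5 and C9 meeting O3. The two forming bonds have made 40% of their change in bond order on average at the transition state of the exo meta path. Now we swap the pairing, with C9 meeting C5 and C1 meeting O3. The two forming bonds have made 42% of their change in bond order on average at the transition state of the endo para path, and the two forming bonds have made 42% of their change in bond order on average at the transition state of the exo para path. We return to the meta pairing for the remaining path. The two forming bonds have made 41% of their change in bond order on average at the transition state of the endo meta path.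

Next come the heights of these four saddle points. The level is ωB97M-V/def2-TZVP//B3LYP-D3(BJ)/def2-SVP in the gas phase, the energies are given in electronic energy and a barrier is counted from the separated molecules, unless something else is named. In the calculation the four stand, in rising order of the barrier in electronic energy above the separated molecules at ωB97M-V/def2-TZVP//B3LYP-D3(BJ)/def2-SVP in the gas phase: the endo meta path, 19.7 kcal/mol; the exo meta path, 22.9 kcal/mol, and the endo para path, 23.2 kcal/mol, about the same; the exo para path, 25.9 kcal/mol. Within the meta pairing, the barrier in electronic energy above the separated molecules at ωB97M-V/def2-TZVP//B3LYP-D3(BJ)/def2-SVP in the gas phase of the endo meta path lies 3.2 kcal/mol below that of the exo meta path. The endo meta path is favoured over the exo meta path, of the paths computed. Keeping the endo name and changing the pairing, the barrier in electronic energy above the separated molecules at ωB97M-V/def2-TZVP//B3LYP-D3(BJ)/def2-SVP in the gas phase of the endo meta path lies 3.5 kcal/mol below that of the endo para path. Setting the exo para path beside the endo meta path, the barrier in electronic energy above the separated molecules at ωB97M-V/def2-TZVP//B3LYP-D3(BJ)/def2-SVP in the gas phase of the exo para path lies 6.2 kcal/mol above that of the endo meta path.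

What do the four ring closures give on the product side? The calculation has them, in rising order of the reaction energy in electronic energy between the separate, relaxed molecules of the two sides at ωB97M-V/def2-TZVP//B3LYP-D3(BJ)/def2-SVP in the gas phase: the endo meta path, -29.0 kcal/mol, and the exo meta path, -29.0 kcal/mol, and the endo para path, -28.9 kcal/mol, and the exo para path, -28.5 kcal/mol, about the same.

Now we go back to the transition states, one question at a time. Do the two new bonds keep pace with each other? In rising order of the synchronicity at the transition state: the exo meta path, 0.75, and the endo meta path, 0.78, about the same; the endo para path, 0.84, and the exo para path, 0.85, about the same. Which new bond has come further on the meta paths? At the transition state of the exo meta path, C1-C5 is further along than C9-O3, and C1-C5 is further along than C9-O3 at the transition state of the endo meta path.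

What charges do the two carbonyl atoms carry at the saddle points? For the endo meta path the calculation shows C5 with a charge of 0.17 e at the transition state of the endo meta path and O3 with a charge of -0.47 e. Beside these we write C5 with a charge of 0.16 e at the transition state of the endo para path and O3 with a charge of -0.45 e.

And where along the path does each transition state stand? The transition state of the exo meta path is early, and the transition state of the endo meta path is central. On the para pairing, the transition state of the endo para path is central, and the transition state of the exo para path is central.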